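`c1csc([C:9]#[N+:7][O-:1])c1.CCOC(=O)[C:4]#[CH:6]`

Two bonds have to be made, C9-C4 and O1-C6, and the reaction as drawn is `c1csc([C:9]#[N+:7][O-:1])c1.CCOC(=O)[C:4]#[CH:6]>>CCOC(=O)[c:4]1[c:9](-c2cccs2)[n:7][o:1][cH:6]1`. Nothing has to be broken outright: C9-N7 and C4-C6 are triple bonds on the left, and on the right they are bonds of a ring. The step drawn here, read from left to right, is a 1,3-dipolar cycloaddition of a nitrile oxide to an alkyne.

Take the left side atom by atom. In the nitrile oxide, C9 carries the thiophene ring and is joined by its triple bond to N7. N7 has a formal plus charge and carries O1, which has a formal minus charge. These three atoms, O1, N7 and C9, go into the new ring as a chain. In the alkyne, C4 carries the ethyl ester group and C6 is the open end, with its one hydrogen. These two atoms bring the other ring members. Three atoms and two atoms make a five-membered ring. Read round the product, it runs O1, N7, C9, C4, C6 and back to O1. C9 pairs with C4 and O1 pairs with C6, so the ester group lands on the ring carbon next to the one that holds the thiophene, and the ring hydrogen sits on C6 beside O1. N7-O1 is drawn as a single bond on both sides.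

That is what the drawing gives. What a synthetic chemist wants from the calculation is where the top of the path lies, how high it is and how much energy the step gives back.

For the numbers that come next, energies are given in electronic energy at B3LYP-D3(BJ)/def2-SVP in the gas phase and a barrier is counted from the complex of the two partners, unless something else is named. By bond order is meant the Wiberg bond order in the IAO basis.

Where on the path does the transition state lie? The transition state lies at 28% of the stretch of the path in which the bonds change. Look at C9-C4 and O1-C6 there: the point at 28% of the stretch of the path in which the bonds change has an electronic energy at B3LYP-D3(BJ)/def2-SVP in the gas phase of 13.9 kcal/mol above the complex of the two partners, with 2.28 Å for C9-C4 (bond order 0.23), 2.16 Å for O1-C6 (0.26).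

How high is the climb? The calculation gives a barrier that comes to 13.9 kcal/mol above the complex of the two partners, in electronic energy at B3LYP-D3(BJ)/def2-SVP in the gas phase, and beside it stands a barrier that comes to 15.4 kcal/mol above the complex of the two partners, in electronic energy at ωB97M-V/def2-TZVP//B3LYP-D3(BJ)/def2-SVP in the gas phase.

Does the transition state count as early or late? At the transition state the two forming bonds stand, on average, at 20% of their change in bond order; under 40% counts as early and over 60% as late, so it is early; the per cent of the stretch measures something else, the place on the way.

The path runs in one stage.

Then look at C9-C4 and O1-C6: the point at 73% of the stretch of the path in which the bonds change has an electronic energy at B3LYP-D3(BJ)/def2-SVP in the gas phase of 24.1 kcal/mol below the complex of the two partners, with 1.72 Å for C9-C4 (bond order 0.89), 1.71 Å for O1-C6 (0.83).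

From the point at 73% of that stretch the energy has 51.0 kcal/mol yet to fall to the minimum at the product end of the path. The step as a whole has a reaction energy that comes to -75.1 kcal/mol between the minima at the two ends of the path, in electronic energy at B3LYP-D3(BJ)/def2-SVP in the gas phase.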